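`C[C:8]1(C)[C:2](=O)[O:5][C@@H:9]1c1ccoc1`

What exactly changes in this molecule when it gives up carbon dioxide, and how high is the barrier for that step?

Let us start with the groups around the reacting atoms, as the drawing gives them: two methyl groups on C8, one hydrogen and a furan ring on C9, a carbonyl oxygen outside the ring on C2, and O5 bearing just its two ring bonds, in `C[C:8]1(C)[C:2](=O)[O:5][C@@H:9]1c1ccoc1>>C[C:8](C)=[CH:9]c1ccoc1.O=[C:2]=[O:5]`.

As drawn, from left to right, this step is a loss of carbon dioxide from a beta-lactone ([2+2] cycloreversion to an alkene).

The reactant holds a four-membered ring, made of one oxygen and three carbons. Walk round it slowly: C8 is bonded to the carbonyl carbon C2, C2 to the ring oxygen O5, O5 to C9, and C9 back to C8. C8 is a quaternary carbon, with two methyl groups and two ring bonds. C9 is the one stereocentre of the molecule. The furan ring is a separate five-membered ring with one oxygen; it is joined to C9 through a carbon that stands one atom away from that oxygen, and none of its bonds is on the list of changes.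

Now take the changes. Two bonds of the lactone ring break in the same step: C8-C2 and C9-O5. That cuts the ring into two fragments, one holding C2 and O5, the other holding C8 and C9. C8-C9 rises to a double bond, giving an alkene with two methyl groups at C8 and the hydrogen and furan ring at C9. O5-C2 rises to a double bond, and C2 now bears two doubly bonded oxygens as carbon dioxide.

Gas phase, electronic energies, barriers from the reactant at its lowest located minimum; the geometries come from B3LYP-D3(BJ)/def2-SVP. This step's barrier is 33.4 kcal/mol at B3LYP/def2-SVP and 32.6 kcal/mol at B3LYP-D3(BJ)/def2-SVP: it moves by -0.8 kcal/mol. For that change the class's median is -0.8 kcal/mol over 167 steps computed alike; eight of ten lie between -1.3 kcal/mol and -0.5 kcal/mol; this step lies inside that span. Add the class's median to a barrier at B3LYP/def2-SVP: in eight of ten or more of these steps the sum lay within 0.5 kcal/mol of the barrier at B3LYP-D3(BJ)/def2-SVP; on a next step of the class allow for as much. Tried on this step: 32.6 kcal/mol expected, 32.6 kcal/mol found at B3LYP-D3(BJ)/def2-SVP: off by 0.0 kcal/mol, inside the allowance; taken as it is, the barrier at B3LYP/def2-SVP misses that at B3LYP-D3(BJ)/def2-SVP by 0.8 kcal/mol; this step is not among the 167 steps counted.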